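Notes to self on the formyl hydrogen shift in `N#CCOC=O`. The forecaster's first thought on seeing the structures was that the formyl hydrogen would slide from carbon to the neighbouring oxygen in a tight three-atom arrangement. That reading rests on what is drawn. In `N#CCO[CH:6]=[O:7]>>N#CC[O+]=[C-:6][OH:7]`, H6 starts on C6. C6-H6 breaks and O7-H6 forms, and the reacting atoms H6, C6 and O7 make a ring of three atoms at the transition state. The product `N#CC[O+]=[C-:6][OH:7]` is drawn with a formal negative charge on C6 and a formal positive charge on the ester oxygen next to it. The cyano group and its methylene stay as they are on both sides.

On the barrier, the forecaster reasoned that a hydrogen crossing a carbon-oxygen double bond would have poor overlap with both partners at once. It reasoned that the double bond would have to be given up to a great extent on the way. The forecaster thought that the alkoxy oxygen on C6 would bring some relief by stabilizing the developing carbene character. It thought that the remote cyanomethyl group would take away some of that oxygen's donor ability and would therefore offer no real help. The forecaster argued that the gas phase and the count in electronic energy would bring no relief either.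

On the position of the saddle point, the forecaster assumed that the product would lie well above the reactant. It concluded that the transition state should therefore look like the product. On the geometry, the forecaster pictured a bridging hydrogen that would still sit somewhat closer to carbon than to oxygen. The bond to carbon was expected to be clearly stretched.

Now the calculation, geometry before energy. As reference points for the two bonds to H6, the calculation gives a C6-H6 distance of 1.11 Å at the reactant end of the path and an O7-H6 distance of 0.97 Å at the product end of the path. At the saddle point it gives lengths of 1.22 Å for O7-H6 and 1.25 Å for C6-H6 at the transition state. The saddle point has a single imaginary frequency of 1930i cm-1. Within that mode, O7-H6 makes up 75% of the stretching of the two forming and breaking bonds in the imaginary mode, and C6-H6 makes up 25% of the stretching of the two forming and breaking bonds in the imaginary mode. About the course of the path, the path has a single stage.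

Next question for my notes: how far have the bonds changed at that point? A convention comes in here: by bond order is meant the Wiberg bond order in the IAO basis, by charge the IAO charge, at B3LYP-D3(BJ)/def2-SVP. The calculation finds C6-H6 with a bond order of 0.52 at the transition state and O7-H6 with a bond order of 0.32. The carbonyl bond is also worth a look, and the calculation gives O7-C6 with a bond order of 1.63. In terms of progress, C6-H6 has made 42% of its change in bond order, and O7-H6 has made 35% of its change in bond order. As a single figure, the two forming and breaking bonds have made 38% of their change in bond order on average.

The charges on the three ring atoms come next. The calculation starts with 0.13 e on H6 at the reactant end of the path, 0.40 e on C6 and -0.41 e on O7. At the saddle point it gives 0.36 e on H6 at the transition state, 0.18 e on C6 and -0.47 e on O7.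

Then the energies, with the convention stated once: energies are given in electronic energy at ωB97M-V/def2-TZVP//B3LYP-D3(BJ)/def2-SVP in the gas phase, unless something else is named, and a barrier is counted from the minimum at the reactant end of the path. For the climb the calculation gives a barrier of 78.6 kcal/mol in electronic energy above the minimum at the reactant end of the path at ωB97M-V/def2-TZVP//B3LYP-D3(BJ)/def2-SVP in the gas phase. For the step as a whole it gives a reaction energy of 42.2 kcal/mol in electronic energy between the minima at the two ends of the path at ωB97M-V/def2-TZVP//B3LYP-D3(BJ)/def2-SVP in the gas phase.

Finally the verdicts, guess by guess. On the height of the climb: the blind forecast of 72.0 kcal/mol for the barrier in electronic energy above the minimum at the reactant end of the path at ωB97M-V/def2-TZVP//B3LYP-D3(BJ)/def2-SVP in the gas phase came out 6.6 kcal/mol too low. On where the saddle point sits along the path: the blind forecast that the transition state would be late does not hold: the saddle point is early. On the bond being made: the blind forecast of 1.28 Å for O7-H6 at the transition state came out 0.06 Å too long, which counts as a hit. On the bond being given up: the forecast of 1.22 Å for C6-H6 came out 0.03 Å too short, which counts as a hit.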